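`C[Si](C)(C)Oc1ccc(-[c:4]2[n:5][s:2][c:8](=O)[o:7]2)s1`

The bonds that have to break, C4-O7 and S2-C8, are read from the labelled reaction `C[Si](C)(C)Oc1ccc(-[c:4]2[n:5][s:2][c:8](=O)[o:7]2)s1>>C[Si](C)(C)Oc1ccc([C:4]#[N+:5][S-:2])s1.O=[C:8]=[O:7]`. The step drawn here, read from left to right, is a loss of carbon dioxide from a 1,3,4-oxathiazol-2-one to a nitrile sulfide. The reactant is one molecule built from two five-membered rings joined by a single carbon-carbon bond. One ring is a thiophene. Its ring sulfur is flanked by two carbons: one bears the trimethylsilyloxy group, attached through oxygen, and the other is joined to C4. The second ring carries the labels and runs C4, N5, S2, C8, O7 and back to C4. C4 has N5 and O7 as ring neighbours and the thiophene carbon as its third partner. N5 stands between C4 and S2, and it bears no substituent. C8 is the carbonyl carbon: it carries an unlabelled exocyclic oxygen by a double bond and is singly bonded to S2 and O7. O7 bridges C8 and C4. The silyl group, its oxygen and the thiophene ring are drawn the same on both sides of the arrow. C4-O7 breaks and S2-C8 breaks, which opens the labelled ring at two places. One fragment holds C4, N5 and S2, still linked by the nitrogen-sulfur bond; the other holds C8, O7 and the carbonyl oxygen. No bond forms between atoms that are unbonded in the reactant. In the same step, C4-N5 rises to a triple bond and C8-O7 rises to a double bond. Two molecules stand on the right: carbon dioxide, in which C8 bears two double-bonded oxygens, and the thiophene-substituted nitrile sulfide, in which N5 bears a formal positive charge and the terminal S2 a formal negative charge. Counted from the reactant at its lowest located minimum; in this class one molecule passes through the saddle point; all at B3LYP-D3(BJ)/def2-SVP, geometries and harmonic frequencies too, as an ideal gas at 298.15 K and 1 atm. The Gibbs free energy of activation is the electronic barrier plus the changes in zero-point energy and thermal enthalpy, plus the entropy term, which is minus the temperature times the change in entropy. In electronic energy 33.0 kcal/mol, in free energy 29.7 kcal/mol: this reaction's correction comes to -3.3 kcal/mol. By itself the entropy term is -1.8 kcal/mol: on one molecule's way to the saddle point, translation and nearly all rotation stay as they were. Four in five of 197 counted reactions of the class show a correction from -4.0 kcal/mol to -2.9 kcal/mol, median -3.4 kcal/mol; here it lies inside that range. A margin of 0.6 kcal/mol around the electronic barrier less 3.4 kcal/mol took in at least four in five of these reactions: keep it for a further reaction. What the median correction gives here, 29.6 kcal/mol, misses the computed 29.7 kcal/mol by 0.1 kcal/mol: inside the margin. With the geometries unchanged, a better level, ωB97M-V/def2-TZVP, gives this step an electronic barrier of 40.2 kcal/mol.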